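Question: how high is the barrier for the ring closure `CC(=O)[C:7]#[N+:4][O-:5].Fc1ccc([C:3]#[CH:1])cc1>>CC(=O)[c:7]1[n:4][o:5][c:3](-c2ccc(F)cc2)[cH:1]1`, and what does its transition state look like, as forecast from the structures and as calculated?

The forecaster could see the two drawn reactants, the drawn product and the list of bonds that change. It could see no energy, no length and no bond order of the calculation. Partner A is `CC(=O)[C:7]#[N+:4][O-:5]`, which bears N4, O5 and C7, and partner B is `[CH:1]#[C:3]c1ccc(F)cc1`, which bears C1 and C3. As drawn, C7 carries an acetyl group and is triply bonded to N4, which bears a formal positive charge. O5 bears the formal negative charge. C1 is the terminal carbon of the alkyne, and C3 carries the fluorophenyl ring. C7-C1 forms and O5-C3 forms, so a ring of five atoms closes, made of C7, N4, O5, C3 and C1.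

The forecaster reasoned that the acetyl group would make the dipole more electrophilic, so that donation from the alkyne into the dipole should be the main interaction. It thought that the fluorine would weaken the alkyne as a donor only slightly. The forecaster argued that an alkyne should react less readily than an alkene because it must bend out of its linear shape. From this it expected a barrier of middling height. For the geometry, the forecaster expected the carbon-carbon contact to be the shorter of the two forming distances, since it judged that pairing to be the stronger orbital match at an open terminal carbon. The oxygen end, which in a nitrile oxide is the more nucleophilic end, was mistakenly thought to be the weaker nucleophile toward the carbon that bears the aryl ring, and its contact was therefore expected to be the longer one. The forecaster reasoned that a reaction releasing much energy should pass through an early transition state, with long forming bonds.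

Now the calculation, geometry first. The optimised saddle point has C7-C1 at 2.10 Å at the transition state. On this carbon-carbon distance, the forecast of 2.20 Å for C7-C1 was 0.10 Å too long, which counts as a hit. The other new contact is found as O5-C3 at 3.03 Å. The forecast of 2.50 Å for O5-C3 was 0.53 Å too short. For reference, the finished ring shows C7-C1 at 1.42 Å at the product end of the path and O5-C3 at 1.36 Å.

How far have the bonds come at that point? A convention is needed here: bond orders are Wiberg bond orders in the IAO basis and charges are IAO charges, at B3LYP-D3(BJ)/def2-SVP. In the computed structure C7-C1 stands at 23% of its change in bond order at the transition state, and O5-C3 stands at 8% of its change in bond order. Over both, the two forming bonds have made 16% of their change in bond order on average. The three other bonds of the ring show a bond order of 1.49 for N4-O5, a bond order of 2.03 for C7-N4 and a bond order of 2.57 for C1-C3. As to the position of the saddle point, the blind forecast that the transition state would be early holds: the saddle point is early.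

What does it cost to reach this geometry? For all that comes next, energies are given in electronic energy at ωB97M-V/def2-TZVP//B3LYP-D3(BJ)/def2-SVP in the gas phase, unless something else is named, and a barrier is counted from the separated molecules. Bending the dipole takes 11.7 kcal/mol of electronic energy to distort partner A into its transition-state shape at B3LYP-D3(BJ)/def2-SVP in the gas phase. The alkyne needs 3.1 kcal/mol of electronic energy to distort partner B into its transition-state shape at B3LYP-D3(BJ)/def2-SVP in the gas phase. Against these stands an electronic interaction energy of -10.4 kcal/mol between the two distorted partners at the transition state at B3LYP-D3(BJ)/def2-SVP in the gas phase. At the level of the geometry itself the calculation gives a barrier in electronic energy above the separated molecules at B3LYP-D3(BJ)/def2-SVP in the gas phase that comes to 4.3 kcal/mol. The whole reaction ends with a reaction energy in electronic energy between the separate, relaxed molecules of the two sides at ωB97M-V/def2-TZVP//B3LYP-D3(BJ)/def2-SVP in the gas phase that comes to -89.5 kcal/mol. The answer to the question of height is a barrier in electronic energy above the separated molecules at ωB97M-V/def2-TZVP//B3LYP-D3(BJ)/def2-SVP in the gas phase that comes to 10.9 kcal/mol. The blind forecast of 14.0 kcal/mol for the barrier in electronic energy above the separated molecules at ωB97M-V/def2-TZVP//B3LYP-D3(BJ)/def2-SVP in the gas phase was 3.1 kcal/mol too high.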